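`F[C:3]F.C[C:4](C1CC1)=[CH2:8]>>C[C@:4]1(C2CC2)[C:3](F)(F)[CH2:8]1`

`F[C:3]F.COC[C:4](C)=[CH2:8]>>COC[C@@:4]1(C)[C:3](F)(F)[CH2:8]1`

One class holds both reactions shown: taken from left to right as drawn, either one is an addition of a singlet carbene to an alkene (cyclopropanation).

The cyclopropyl member and the methoxymethyl member start from the same carbene, in which C3 carries two fluorine atoms, and from an alkene whose double bond joins C4 to the methylene end C8. Each left-hand side holds these two separate molecules, and each right-hand side holds one molecule with a new three-membered ring. In both reactions C3-C8 and C3-C4 form, and C8-C4 drops to a single bond; no connection between atoms is gone. The ring closes through C3, C4 and C8. The one changed group sits directly on C4, on both sides of each reaction, and C4 is an atom whose bonds change. In the cyclopropyl member it is a cyclopropyl group, attached through a ring carbon. In the methoxymethyl member it is a methoxymethyl group, attached through its methylene carbon, which separates the oxygen atom from C4.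

A difference of 1.0 kcal/mol or less is too close to call; above that, the lower reaction energy is the more negative or less positive one; neither kind of energy has structures of its own: structures and harmonic frequencies are those of B3LYP-D3(BJ)/def2-SVP; either member's reaction energy is a difference between the separate, relaxed molecules of the two sides: right-hand side less left-hand side; only the kind of energy changes; level and medium stay B3LYP-D3(BJ)/def2-SVP and the gas phase; in the free energies the temperature is 298.15 K and each molecule is an ideal gas at 1 atm; a product that is one molecule has less free motion than the two reactants had, and only the free energy counts that loss of entropy. The cyclopropyl member has a reaction energy of -55.0 kcal/mol in electronic energy, the methoxymethyl member one of -55.8 kcal/mol: too close to call, the difference being 0.8 kcal/mol. The cyclopropyl member's reaction energy in free energy amounts to -38.1 kcal/mol, the methoxymethyl member's to -39.4 kcal/mol: a difference of 1.3 kcal/mol, and the methoxymethyl member lies lower. The difference, the methoxymethyl member's reaction energy less the cyclopropyl member's, is itself a reaction energy: that of a formal exchange, the methoxymethyl member's reaction run forwards and the cyclopropyl member's run backwards. Between electronic energy and free energy the shifts in reaction energy are +16.9 kcal/mol for the cyclopropyl member, +16.4 kcal/mol for the methoxymethyl member; with its sign, the difference is -0.8 kcal/mol before and -1.3 kcal/mol after the change, 0.5 kcal/mol apart. For 106 counted pairs from 78 reactions of the class, the median shift of a reaction energy is 16.6 kcal/mol in size, the median change of a difference 0.3 kcal/mol; eight in ten differences change by 0.6 kcal/mol or less; of 65 pairs with a lower member in electronic energy, that member is still the lower in free energy in 59, the other one in none, and the call is too close in 6; this pair is one of the pairs counted for the class. For one more pair from the class, take the difference in free energy to be its value in electronic energy: within 0.6 kcal/mol of that value eight times out of ten; the ranking is kept in 59 of 65 ranked pairs; single reaction energies are shifted at least twice as much, 16.6 kcal/mol against 0.3 kcal/mol in the median; whether the harmonic treatment is right in itself, these counts do not say. Carried over unchanged, this pair's difference would be off by 0.5 kcal/mol, within the 0.6 kcal/mol allowed; and a ranking is possible in free energy (the methoxymethyl member lower) but not in electronic energy.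

How often such an estimate holds was counted on some computed cases of the class; for further cases it may hold less often.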